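Question: which bonds change in the step `COC(OC)[C:5]([N-:4][N+:9]#[C:6]C)=[O:1]>>COC(OC)[c:5]1[n:4][n:9][c:6](C)[o:1]1`, what does its transition state look like, and where does the step end?

C6 carries a methyl group and is triply bonded to N9, the atom with the formal positive charge. N9 is joined to N4, the atom with the formal negative charge. N4 is joined to the carbonyl carbon C5, and C5 bears O1 and a carbon with two methoxy groups. As drawn, from left to right, this step is a ring closure of an N-acyl nitrile imine to a 1,3,4-oxadiazole. C6-O1 forms, and it is the one new bond. No bond breaks as drawn. The product is a five-membered ring. Its atoms run O1, C5, N4, N9, C6, and the methyl group and the carbon with two methoxy groups stay on as its substituents. In the drawn product, N4-C5 is a double bond, C5-O1 is a single bond, and C6-N9 is a double bond.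

Before the bonds are taken in turn, the charges are IAO charges and the bond orders are of Wiberg's kind, in the IAO basis, at B3LYP-D3(BJ)/def2-SVP. How far apart are C6 and O1 at the saddle point? The calculation places C6-O1 at 2.34 Å at the transition state, and then C6-O1 at 1.36 Å at the product end of the path. How far has the new bond come? C6-O1 has covered 15% of the way to its product bond order at the transition state, with a C6-O1 bond order of 0.21. Where do the neighbouring bonds stand? The optimised structure has an N4-C5 bond order of 1.25, a C6-N9 bond order of 2.29 and a C5-O1 bond order of 1.62. What charges do the two meeting atoms carry? For the carbon, the calculation has 0.11 e on C6 at the reactant end of the path and 0.19 e on C6 at the transition state. For the oxygen, it has -0.48 e on O1 at the reactant end of the path and -0.46 e on O1 at the transition state. Where does this point lie between the two ends? This is an early transition state, and along the path the bonds change in one stage.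

Now the energies: barriers are counted from the reactant at its lowest located minimum; unless something else is named they are given in electronic energy with zero-point energy, in the gas phase, at ωB97M-V/def2-TZVP//B3LYP-D3(BJ)/def2-SVP. How high is the step? The calculation gives a 3.9 kcal/mol barrier in electronic energy with zero-point energy above the reactant at its lowest located minimum at ωB97M-V/def2-TZVP//B3LYP-D3(BJ)/def2-SVP in the gas phase. Where does the step end? The two ends of the step are separated by a reaction energy of -38.7 kcal/mol in electronic energy with zero-point energy between the separate, relaxed molecules of the two sides at ωB97M-V/def2-TZVP//B3LYP-D3(BJ)/def2-SVP in the gas phase.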